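The reactant `N[N@H+:3](/[N:9]=[CH:6]\[CH2-:7])[CH3:8]` is drawn with a terminal carbanionic methylene group joined through a methine carbon and its doubly bonded nitrogen to a protonated, positively charged nitrogen that carries a methyl group and an amino group. The product `N[NH:3]/[N:9]=[CH:6]\[CH2:7][CH3:8]` has the methyl group on the former methylene carbon, and both formal charges are gone. In this step C7-C8 forms and C8-N3 breaks.

In e, and in the order reactant end of the path, transition state, product end, the labelled atoms bear these IAO charges, at B3LYP-D3(BJ)/def2-SVP: C7 -0.52, -0.37, -0.27; C8 -0.29, -0.42, -0.37; N3 0.15, 0.02, -0.16; C6 -0.03, -0.04, -0.05; N9 -0.48, -0.30, -0.19. N3 is the ammonium nitrogen of the drawing and C8 is the carbon of the methyl group attached to it; in the calculation, the two largest shifts toward negative charge among the labelled atoms on the way to the transition state are N3's and C8's: 0.13 e and 0.13 e. N9 is the imine nitrogen, placed between the ammonium nitrogen and the methine carbon, and on the way to the transition state N9 has become more positive by 0.18 e: the largest such shift among the labelled atoms.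

Bond by bond, the Wiberg order (IAO basis, at B3LYP-D3(BJ)/def2-SVP) at the reactant end of the path, the transition state, the product end: C7-C8 0.01, 0.40, 1.01; C8-N3 0.94, 0.38, 0.01; C7-C6 1.66, 1.50, 1.01; C6-N9 1.33, 1.43, 1.83. The methyl carbon is an end of both the bond to the ammonium nitrogen and the bond to the methylene carbon C7, and the computed orders show that of the bonds that form or break, C8-N3, which breaks, has come furthest at the transition state, 60% of its change in bond order, and C7-C8, which forms, least, 38%. The transition state has a single imaginary frequency of 416i cm-1; of the stretching of the two forming and breaking bonds in that mode C7-C8 makes up the largest share, 63%. Reactant end of the path, transition state, product end: in that order, the sum of the Wiberg orders of the changing bonds that end at one atom: C8 (C7-C8 and C8-N3): 0.95, 0.78, 1.02, the transition state's the lowest of the three. For the passage of the methyl group from nitrogen to carbon the calculation gives a 43.5 kcal/mol barrier in electronic energy above the minimum at the reactant end of the path at ωB97M-V/def2-TZVP//B3LYP-D3(BJ)/def2-SVP in the gas phase.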